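Two bonds have to be made in `Clc1ccc([CH:7]=[N+:4]=[N-:6])cc1.FC(F)(F)[C:2]#[CH:9]>>FC(F)(F)[C:2]1=[CH:9][N:6]=[N:4][C@H:7]1c1ccc(Cl)cc1`: C7-C2 and N6-C9. Nothing gets cut outright, and the remaining changes are changes of bond order. C7-N4, double in the diazo compound as drawn, drops to a single bond. C2-C9, the triple bond of the alkyne, drops to a double bond. N6-N4 is drawn as a double bond on both sides of the arrow.

Now the left side, atom by atom. In the diazo compound, C7 carries one hydrogen and a para-chlorophenyl ring, and it is bonded to N4. N4 is the central nitrogen and has the formal plus charge. N6 is the terminal nitrogen and has the formal minus charge. The alkyne is terminal: C9 carries the hydrogen and C2 carries the trifluoromethyl group.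

The labels say which end meets which. C7 bonds to C2, the carbon with the trifluoromethyl group, and N6 bonds to C9, the carbon with the hydrogen. Both nitrogens stay in the molecule.

Walking round the product gives C2, C9, N6, N4, C7 and back to C2, so the drawn ring has five atoms, two of them nitrogen. C2 and C9 share a double bond, and so do N6 and N4. C7 has four single bonds: to N4, to C2, to its hydrogen and to the aryl ring. The aryl ring on C7 and the trifluoromethyl group on C2 therefore sit on adjacent ring carbons.

At the saddle point the reacting atoms C7, N4, N6, C9 and C2 form a ring of five atoms. How high is that saddle point?

Energies are electronic, at B3LYP-D3(BJ)/def2-SVP; the barrier is counted from the complex of the two partners; each number in a solvent rests on single points at the gas-phase geometries and is set against the gas phase; 0.5 kcal/mol or less counts as about the same. The calculation finds a barrier of 13.1 kcal/mol in the gas phase. In the conductor-like model acetonitrile raises the barrier by 0.5 kcal/mol and toluene raises it by 0.3 kcal/mol: both count as about the same as in the gas phase. In SMD acetonitrile raises the barrier by 0.5 kcal/mol and toluene raises it by 0.3 kcal/mol: both count as about the same as in the gas phase. For each solvent the two continuum models, the conductor-like one and SMD, give barriers within 0.5 kcal/mol of each other. The charges are IAO charges. The labelled atoms are the diazo carbon C7, the nitrogens N4 and N6, and the alkyne carbons C2 and C9; at them C7-C2 and N6-C9 form, C7-N4 drops to a single bond and C2-C9 drops to a double bond. Signs aside, the labelled atoms bear 0.15 e less charge at the transition state than at the reactant end of the path. Take 100 steps computed alike whose labelled atoms bear over 0.10 e less charge, signs aside, at the transition state: acetonitrile in the conductor-like model lowers the barrier in 31 of them, leaves it about the same in 38 and raises it in 31; this step is among the 38 with about the same barrier; in SMD acetonitrile leaves this step's barrier about the same.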